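Start with the groups that sit next to the metal, and keep the whole step in front of you: `C[C@@H]1CCC[C@@]2(C)[C@H](c3ccoc3)[C:6](=[O:4])[C@H]3O[C@]132.[RuH:3]<-1<-2<-3<-4<-56(<-[cH]7[cH]5[cH]1[cH]4[cH]2[cH]37)<-[NH2:1]CC[N]6S(c1ccc(cc1)C)(=O)=O>>C[C@@H]1CCC[C@@]2(C)[C@H](c3ccoc3)[C@H:6]([OH:4])[C@H]3O[C@]132.[Ru:3]1<-2<-3<-4<-5<-6([NH:1]CC[N]1S(c1ccc(cc1)C)(=O)=O)<-[cH]1[cH]6[cH]2[cH]5[cH]4[cH]13`. In the starting complex Ru3 holds benzene and a tosylated ethylenediamine. An arrow marks a ligand atom that lends electrons to the metal, and neighbouring carbons with arrows are held side-on as one unit. Inside that diamine, N1 is the amine end and holds H1, the far nitrogen holds the tosyl group, and the chain together with Ru3 closes a five-membered ring. Ru3 also holds H3 directly. Now look at the other partner. C6 and O4 make a ketone inside a five-membered ring; that ring is fused to a six-membered carbon ring, one neighbour of C6 bears a furan, and the other neighbour belongs to an epoxide. The step is the reduction of a carbonyl group by a ruthenium hydride and the amine bound beside it. Which atoms change partners? In the drawing C6-H3 and O4-H1 form, and Ru3-H3 and N1-H1 break. After the step, C6 is an alcohol carbon in the same ring, the epoxide and the furan are still in place, and the metal keeps its benzene and its diamine. The neural network potential OrbMol v2 produced both energies and geometries.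

What does the drawing leave open? First, how do the partners lie before the step? At the start and at the end the two molecules lie together as one complex. Second, do H3 and H1 travel in one go, or does H3 leave alone? A stop on the way, at an ion pair in which only the hydride has moved, is not ruled out by this method, and it would mean a second saddle point. Third, what can you say of the geometry before the step and after the step? No bond lengths are given for the start and the end, as too few were checked.

Now for the shape along the way. At the saddle point the hydride lies nearer to carbon than to the metal but still bridges both, and the proton is on the move. Where does H3 sit? C6-H3 is 1.20 Å in the transition structure, and at the saddle point Ru3-H3 comes to 1.97 Å. Where is H1? N1-H1 is 1.12 Å at the transition state, and O4-H1 is 1.42 Å at the saddle. What has become of the carbonyl group? O4-C6 is 1.33 Å at the transition state. Does the metal keep hold of N1? Ru3-N1 is 2.10 Å at the transition state. How straight are the paths of the travelling atoms? The angle Ru3-H3-C6 is 148° at the saddle, and the angle N1-H1-O4 measures 161° at the transition state.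

Now for the energies. OrbMol v2 approximates ωB97M-V/def2-TZVPD, and a small network taught at that level on similar steps corrected the electronic energies. Electronic energies include no zero-point energy, while a hydrogen moves in this step. The zero is the starting form, in gas-phase electronic energy. Reaching the saddle point costs a barrier that comes to 14.4 kcal/mol. The barrier is counted from a single conformer and arrangement of the partners, and a lower one may exist. And after the step? The end lies 2.7 kcal/mol above the start.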